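`F[C:6]([CH:7]=[CH2:4])=[CH2:8].C[C:3](c1ncco1)=[S:2]`

What sits at the reacting atoms? A fluorine stands on C6 of the diene `[CH2:4]=[CH:7][C:6](=[CH2:8])F`, and C6 is bonded to the methylene end C8; C7, which bears one hydrogen, links C6 to the other methylene end, C4. In `C[C:3](=[S:2])c1ncco1` the thiocarbonyl carbon C3 bears a methyl group and an oxazole ring, joined through the ring carbon between its nitrogen and oxygen, and is double-bonded to the sulfur S2. Written out, the reaction is `F[C:6]([CH:7]=[CH2:4])=[CH2:8].C[C:3](c1ncco1)=[S:2]>>C[C@:3]1(c2ncco2)[CH2:8][C:6](F)=[CH:7][CH2:4][S:2]1`. As drawn, from left to right, this step is a hetero-Diels-Alder reaction of a diene with a thiocarbonyl compound.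

Which bonds change, and between which atoms? Two bonds form: C8-C3, a new bond from a methylene end of the diene to the thiocarbonyl carbon, and C4-S2, a new bond from the other methylene end to sulfur. C3-S2 drops to a single bond, C8-C6 drops to a single bond, C7-C4 drops to a single bond, and C6-C7 rises to a double bond.

What is new in the product `C[C@:3]1(c2ncco2)[CH2:8][C:6](F)=[CH:7][CH2:4][S:2]1`? It holds a six-membered ring with one sulfur atom in it. C3 now bears the methyl group, the oxazole ring, S2 and C8, and is drawn with one configuration; S2 links C3 to C4.

Both barriers are electronic energies in the gas phase, counted from the separated molecules, on geometries from B3LYP-D3(BJ)/def2-SVP. The barrier of this step: 10.8 kcal/mol at M06-2X/def2-TZVP; 11.5 kcal/mol at ωB97M-V/def2-TZVP; the move, +0.7 kcal/mol. In its class the 148 steps computed alike have a median move of +0.6 kcal/mol; eight of ten of those steps lie between -0.5 kcal/mol and +1.2 kcal/mol: this step lies inside that span. A median move of +0.6 kcal/mol is less than the scatter around it: the allowance counts for more than the median; on a next step computed alike the M06-2X/def2-TZVP barrier and the class's median together estimate the barrier that ωB97M-V/def2-TZVP would give, allowance 1.1 kcal/mol: no fewer than eight of ten counted steps lay within the allowance. Left as they are, this step's two barriers are 0.7 kcal/mol apart; after the median is added the sum, 11.4 kcal/mol, stands 0.1 kcal/mol away, within the allowance. This step is not among the 148 steps counted.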